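The groups on and next to the reacting atoms can be read from the step as drawn: `C/[N:2]=[C:1](CC#N)/[CH:9]=[C:6](/C)[O:8][C:4](C)=O>>C[N:2](/[C:1](CC#N)=[CH:9]\[C:6](C)=[O:8])[C:4](C)=O`. The step drawn here, read from left to right, is a 1,5-shift of an acyl group from oxygen to nitrogen.

What does the reactant `C/[N:2]=[C:1](/[CH:9]=[C:6](/C)[O:8][C:4](C)=O)CC#N` carry at its nitrogen end? N2 bears a methyl group and is joined by a double bond to C1. C1 bears a cyanomethyl group, a methylene carbon that ends in the cyano group, and its third partner is C9. No bond of the cyanomethyl group stands among those that change.

What sits at the oxygen end? C9 carries one hydrogen and a double bond to C6. C6 bears a methyl group and O8, a single-bonded oxygen that is linked in turn to C4. C4 is the carbonyl carbon of an acetyl group: it bears a methyl group and a doubly bonded oxygen of its own.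

How are the reacting atoms strung? The chain runs N2, C1, C9, C6, O8, with double and single bonds alternating along it from the double bond at N2 onward. N2 and O8 are its two ends, and C4 is bonded to O8 alone of the two.

Which bonds change? O8-C4 breaks and N2-C4 forms, which places the acetyl group on the nitrogen end of the chain. Along the chain four bonds change order: C6-O8 rises to a double bond, C9-C6 drops to a single bond, C1-C9 rises to a double bond, and N2-C1 drops to a single bond.

What is new in the product `C[C:6](=[O:8])/[CH:9]=[C:1](/CC#N)[N:2](C)[C:4](C)=O`? It has an amide nitrogen at N2, which bears the methyl group, C1 and the acetyl group, and a ketone at C6, where O8 is now the carbonyl oxygen.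

Counted from the reactant at its lowest located minimum; in this class one molecule passes through the saddle point; all at B3LYP-D3(BJ)/def2-SVP, geometries and harmonic frequencies too, as an ideal gas at 298.15 K and 1 atm. Added here are the changes in zero-point energy and thermal enthalpy and the entropy term, which is minus the temperature times the change in entropy. 8.5 kcal/mol in electronic energy, 10.3 kcal/mol in free energy: a correction of +1.8 kcal/mol. One molecule keeps its translation and nearly all its rotation: the entropy term alone comes to +2.9 kcal/mol. In the 96 reactions counted for this class the median correction is +2.0 kcal/mol, four in five from +1.2 kcal/mol to +2.5 kcal/mol; here it lies inside that range. Among these reactions a correction of +2.0 kcal/mol brought the electronic barrier to the one in free energy, within a margin of 0.8 kcal/mol, in at least four cases in five. For this reaction the sum is 10.5 kcal/mol, the computed barrier 10.3 kcal/mol: a gap of 0.2 kcal/mol, inside the margin.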